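`O=[C:9]=[C:8](Cl)Cl.CC[C:7]#[C:5]Cl`

Two bonds have to be made, C8-C7 and C9-C5, in the step drawn as `O=[C:9]=[C:8](Cl)Cl.CC[C:7]#[C:5]Cl>>CC[C:7]1=[C:5](Cl)[C:9](=O)[C:8]1(Cl)Cl`. The drawing breaks no bond outright, yet C8-C9 drops to a single bond, and C5-C7 is a triple bond on the left and a double bond on the right. C8 carries two chlorine atoms, C5 carries one, and C7 carries the ethyl group. The step drawn here, read from left to right, is a [2+2] cycloaddition of a ketene with an alkyne to a cyclobutenone.

What has to be known? How high does the saddle point stand? Does that height stay the same when the kind of energy changes, or when the level changes? Where does the step end? A height means nothing to a sceptic until its terms are stated. What follows is electronic energy at ωB97M-V/def2-TZVP on geometries from B3LYP-D3(BJ)/def2-SVP in the gas phase, with each barrier counted from the separated molecules, wherever nothing else is named.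

For the saddle point of this step, the calculation finds a 14.9 kcal/mol barrier above the separated molecules, in electronic energy at ωB97M-V/def2-TZVP//B3LYP-D3(BJ)/def2-SVP in the gas phase. Bare electronic energy leaves the vibrations out, so what do they contribute? Zero-point energy is the vibrational energy that a molecule keeps even in its lowest vibrational state. With that term included, the saddle point sits at a 14.9 kcal/mol barrier above the separated molecules, in electronic energy with zero-point energy at ωB97M-V/def2-TZVP//B3LYP-D3(BJ)/def2-SVP in the gas phase. What of heat content? Enthalpy brings a 14.8 kcal/mol barrier above the separated molecules, in enthalpy at ωB97M-V/def2-TZVP//B3LYP-D3(BJ)/def2-SVP in the gas phase. The next question concerns free energy, and here the calculation reports a 26.6 kcal/mol barrier above the separated molecules, in free energy (harmonic, 1 atm) at ωB97M-V/def2-TZVP//B3LYP-D3(BJ)/def2-SVP in the gas phase. How much hangs on the treatment of the low modes? Treated after Grimme, they give a 27.9 kcal/mol barrier above the separated molecules, in free energy (low modes after Grimme, 1 atm) at ωB97M-V/def2-TZVP//B3LYP-D3(BJ)/def2-SVP in the gas phase. The standard state is still open. With it changed, the harmonic treatment gives a 24.7 kcal/mol barrier above the separated molecules, in free energy (harmonic, 1 M) at ωB97M-V/def2-TZVP//B3LYP-D3(BJ)/def2-SVP in the gas phase. The low modes after Grimme, on that same standard state, give a 26.0 kcal/mol barrier above the separated molecules, in free energy (low modes after Grimme, 1 M) at ωB97M-V/def2-TZVP//B3LYP-D3(BJ)/def2-SVP in the gas phase.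

A sceptic also asks what happens when the structures stay fixed and only the method of calculating the energy changes. The barrier in electronic energy above the separated molecules in the gas phase, always with the saddle point and the minima on both sides as optimised at B3LYP-D3(BJ)/def2-SVP, comes to 9.4 kcal/mol at B3LYP-D3(BJ)/def2-SVP, 7.6 kcal/mol at B3LYP-D3(BJ)/6-31G(d), 11.6 kcal/mol at B3LYP-D3(BJ)/def2-TZVP, 7.6 kcal/mol at PBE0-D3(BJ)/def2-SVP and 14.9 kcal/mol at ωB97M-V/def2-TZVP. How far does each level stand from the one that produced the geometries? Taking them in turn, with B3LYP-D3(BJ)/def2-SVP as the reference, B3LYP-D3(BJ)/6-31G(d)//B3LYP-D3(BJ)/def2-SVP gives a barrier, counted from the separated molecules, that is 1.8 kcal/mol lower, in electronic energy in the gas phase. Next, with B3LYP-D3(BJ)/def2-SVP as the reference, B3LYP-D3(BJ)/def2-TZVP//B3LYP-D3(BJ)/def2-SVP gives a barrier, counted from the separated molecules, that is 2.2 kcal/mol higher, in electronic energy in the gas phase. Finally, with B3LYP-D3(BJ)/def2-SVP as the reference, PBE0-D3(BJ)/def2-SVP//B3LYP-D3(BJ)/def2-SVP gives a barrier, counted from the separated molecules, that is 1.8 kcal/mol lower, in electronic energy in the gas phase.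

One question remains: where does the step lead?

The path ends with a reaction energy that comes to -59.0 kcal/mol between the minima at the two ends of the path, in electronic energy at ωB97M-V/def2-TZVP//B3LYP-D3(BJ)/def2-SVP in the gas phase. The calculation also finds a reaction energy that comes to -59.3 kcal/mol between the minima at the two ends of the path, in electronic energy at B3LYP-D3(BJ)/def2-SVP in the gas phase.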